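`C[Si](C)(C)C[C@@H:2]1[CH:4]=[CH:9][CH:5]=[CH:6]1`

A: Start with the bonds. H2-C2 breaks and H2-C6 forms. In the starting compound `C[Si](C)(C)C[C@@H:2]1[CH:4]=[CH:9][CH:5]=[CH:6]1`, H2 sits on C2, the ring carbon that also carries the methylene arm leading to silicon, and C6 is its ring neighbour.

B: And the double bonds of the five-membered ring?

A: They move round. C2-C4 rises to a double bond and C4-C9 drops to a single bond. C9-C5 rises to a double bond and C5-C6 drops to a single bond. The outcome is `C[Si](C)(C)C[C:2]1=[CH:4][CH:9]=[CH:5][CH2:6]1`, with C6 now the saturated ring carbon.

B: One saddle point, then. How high is it, and how many different values can be quoted for it?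

A: A convention comes before any value: energies are given in electronic energy at ωB97M-V/def2-TZVP//B3LYP-D3(BJ)/def2-SVP in the gas phase, unless something else is named, and a barrier is counted from the reactant at its lowest located minimum. On those terms the hydrogen shift has a barrier of 22.2 kcal/mol in electronic energy above the reactant at its lowest located minimum at ωB97M-V/def2-TZVP//B3LYP-D3(BJ)/def2-SVP in the gas phase.

B: That is the bare electronic energy. What comes next?

A: Zero-point energy is the vibrational energy that a molecule keeps even in its lowest vibrational state. With it included, the same saddle point stands at a barrier of 19.8 kcal/mol in electronic energy with zero-point energy above the reactant at its lowest located minimum at ωB97M-V/def2-TZVP//B3LYP-D3(BJ)/def2-SVP in the gas phase.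

B: Then the thermal terms?

A: The calculation puts the step at a barrier of 19.7 kcal/mol in enthalpy above the reactant at its lowest located minimum at ωB97M-V/def2-TZVP//B3LYP-D3(BJ)/def2-SVP in the gas phase. As for the size of that correction, going from electronic energy to enthalpy at B3LYP-D3(BJ)/def2-SVP in the gas phase lowers the barrier, counted from the reactant at its lowest located minimum, by 2.4 kcal/mol.

B: And the free energy?

A: There the shift of H2 carries a barrier of 19.9 kcal/mol in free energy (harmonic, 1 atm) above the reactant at its lowest located minimum at ωB97M-V/def2-TZVP//B3LYP-D3(BJ)/def2-SVP in the gas phase.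

B: What does the treatment of the low modes do to it?

A: Treated that way, the step has a barrier of 20.0 kcal/mol in free energy (low modes after Grimme, 1 atm) above the reactant at its lowest located minimum at ωB97M-V/def2-TZVP//B3LYP-D3(BJ)/def2-SVP in the gas phase.

B: And the other standard state?

A: For it the result is a barrier of 20.0 kcal/mol in free energy (low modes after Grimme, 1 M) above the reactant at its lowest located minimum at ωB97M-V/def2-TZVP//B3LYP-D3(BJ)/def2-SVP in the gas phase.

B: Now keep the geometries and change the level. What does each one give?

A: Side by side, the barrier in electronic energy above the reactant at its lowest located minimum in the gas phase, always with the saddle point and the minima on both sides as optimised at B3LYP-D3(BJ)/def2-SVP, comes to 22.5 kcal/mol at B3LYP-D3(BJ)/def2-SVP, 19.4 kcal/mol at PBE0-D3(BJ)/def2-SVP, 21.8 kcal/mol at ωB97X-D/def2-SVP and 22.2 kcal/mol at ωB97M-V/def2-TZVP.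

B: And against the geometry's own level?

A: For one functional, going from B3LYP-D3(BJ)/def2-SVP to PBE0-D3(BJ)/def2-SVP//B3LYP-D3(BJ)/def2-SVP, in electronic energy in the gas phase, lowers the barrier, counted from the reactant at its lowest located minimum, by 3.0 kcal/mol. For the other, going from B3LYP-D3(BJ)/def2-SVP to ωB97X-D/def2-SVP//B3LYP-D3(BJ)/def2-SVP, in electronic energy in the gas phase, moves the barrier, counted from the reactant at its lowest located minimum, by 0.7 kcal/mol, which counts as about the same.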